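`CC[C:5](=[O:9])/[CH:3]=[CH:2]\[O:1][Si:6](C)(C)C`

A: The one position that varies is the group on C5: ethyl, methoxymethyl, cyanomethyl and trifluoromethyl are tried there. The ethyl member is the reaction `CC[C:5](=[O:9])/[CH:3]=[CH:2]\[O:1][Si:6](C)(C)C>>CC/[C:5]([O:9][Si:6](C)(C)C)=[CH:3]/[CH:2]=[O:1]`.

B: What do all four share?

A: Each reactant has the chain O1, C2, C3, C5, O9, with Si6 on O1, and each product has Si6 on O9. Si6 moves with its three methyl groups. The O9-Si6 bond forms and the O1-Si6 bond breaks. Along the chain, C5-C3 rises to a double bond and C2-O1 rises to a double bond. O9-C5 drops to a single bond and C3-C2 drops to a single bond.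

B: Where does the varied group stand relative to those atoms?

A: It is bonded directly to C5, the carbon that carries O9. O1 is on C2, with C3 between C2 and C5.

B: How do the four group as drawn?

A: In three of them C5 carries a methylene carbon: `CC[C:5](=[O:9])/[CH:3]=[CH:2]\[O:1][Si:6](C)(C)C`, `COC[C:5](=[O:9])/[CH:3]=[CH:2]\[O:1][Si:6](C)(C)C` and `C[Si:6](C)(C)[O:1]/[CH:2]=[CH:3]\[C:5](=[O:9])CC#N`. That methylene bears a methyl group, a methoxy group and a cyano group, in that order. In `C[Si:6](C)(C)[O:1]/[CH:2]=[CH:3]\[C:5](=[O:9])C(F)(F)F` C5 carries a carbon with three fluorines.

B: How high is the barrier, and how much does it shift with the group?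

A: Barriers are counted from the minimum at the reactant end of the path; unless something else is named they are given in electronic energy, in the gas phase, at ωB97M-V/def2-TZVP//B3LYP-D3(BJ)/def2-SVP. Take two of the reactants drawn with a methylene: the barrier in electronic energy above the minimum at the reactant end of the path at ωB97M-V/def2-TZVP//B3LYP-D3(BJ)/def2-SVP in the gas phase for the ethyl member, 10.2 kcal/mol, and that for the methoxymethyl member, 11.0 kcal/mol, are about the same.

B: And the other two?

A: The barrier in electronic energy above the minimum at the reactant end of the path at ωB97M-V/def2-TZVP//B3LYP-D3(BJ)/def2-SVP in the gas phase for the cyanomethyl member, 11.8 kcal/mol, and that for the trifluoromethyl member, 12.7 kcal/mol, are about the same. Over the four groups, the calculation has a range of 2.5 kcal/mol between the lowest and the highest value of the barrier in electronic energy above the minimum at the reactant end of the path at ωB97M-V/def2-TZVP//B3LYP-D3(BJ)/def2-SVP in the gas phase in the series.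

B: Now the reaction energies.

A: Ethyl brings a reaction energy for the ethyl member of -0.2 kcal/mol in electronic energy between the minima at the two ends of the path at ωB97M-V/def2-TZVP//B3LYP-D3(BJ)/def2-SVP in the gas phase. Methoxymethyl brings a reaction energy for the methoxymethyl member of 0.4 kcal/mol in electronic energy between the minima at the two ends of the path at ωB97M-V/def2-TZVP//B3LYP-D3(BJ)/def2-SVP in the gas phase. The cyanomethyl group gives a reaction energy for the cyanomethyl member of 1.0 kcal/mol in electronic energy between the minima at the two ends of the path at ωB97M-V/def2-TZVP//B3LYP-D3(BJ)/def2-SVP in the gas phase. With the trifluoromethyl group comes a reaction energy for the trifluoromethyl member of -1.3 kcal/mol in electronic energy between the minima at the two ends of the path at ωB97M-V/def2-TZVP//B3LYP-D3(BJ)/def2-SVP in the gas phase.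

B: Does the reaction energy go along with the barrier here?

A: Among the four members, in two of the three pairs that differ in both, the lower barrier in electronic energy above the minimum at the reactant end of the path at ωB97M-V/def2-TZVP//B3LYP-D3(BJ)/def2-SVP in the gas phase goes with the higher reaction energy between the minima at the two ends of the path, in the other one with the lower: the two do not go one way together.

B: Next the two distances to Si6 at the transition state.

A: Bond orders are Wiberg bond orders in the IAO basis and charges are IAO charges, at B3LYP-D3(BJ)/def2-SVP. In the calculation, the transition state is central in all four members. The optimised structures have lengths of 1.95 Å for O9-Si6 and 1.95 Å for O1-Si6 at the transition state of the ethyl member and lengths of 1.96 Å for O9-Si6 and 1.96 Å for O1-Si6 at the transition state of the methoxymethyl member. For the other two groups there are lengths of 1.98 Å for O9-Si6 and 1.96 Å for O1-Si6 at the transition state of the cyanomethyl member and lengths of 1.97 Å for O9-Si6 and 1.99 Å for O1-Si6 at the transition state of the trifluoromethyl member.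

B: And the charge on O9, the oxygen that receives Si6?

A: The optimised structures carry a charge of -0.47 e on O9 at the transition state of the ethyl member and a charge of -0.46 e on O9 at the transition state of the methoxymethyl member. Then come a charge of -0.46 e on O9 at the transition state of the cyanomethyl member and a charge of -0.44 e on O9 at the transition state of the trifluoromethyl member.

B: And Si6 itself, in the ethyl and trifluoromethyl members?

A: There the structures show a charge of 1.25 e on Si6 at the transition state of the ethyl member and a charge of 1.25 e on Si6 at the transition state of the trifluoromethyl member.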